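The alkene `N#Cc1cccc([CH:3]=[CH2:2])c1` has its double bond between C3 and C2. C3 bears one hydrogen and the aryl ring, whose cyano group stands meta to the alkene substituent, and C2 is a methylene end. The peracid `C[C:8](=[O:10])[O:4][OH:9]` has a carbonyl carbon, C8, that carries a methyl group and the carbonyl oxygen O10. C8 is also bonded to O4, O4 to O9, and O9 to H9. Written as a whole, the step is `N#Cc1cccc([CH:3]=[CH2:2])c1.C[C:8](=[O:10])[O:4][OH:9]>>N#Cc1cccc([C@H:3]2[CH2:2][O:9]2)c1.C[C:8]([OH:10])=[O:4]`.

As drawn, from left to right, this step is an epoxidation of an alkene by a peracid (the Prilezhaev reaction).

The two sides can be compared atom by atom. O9 leaves the peracid and ends up bonded to both alkene carbons: C2-O9 forms and C3-O9 forms, so the product `N#Cc1cccc([C@H:3]2[CH2:2][O:9]2)c1` holds a three-membered ring of C2, C3 and O9. O9-O4 breaks. O9-H9 breaks as well, and H9-O10 forms. Three bonds form and two break. C2-C3 drops to a single bond. In the other product, `C[C:8](=[O:4])[OH:10]`, C8-O10 drops to a single bond, and O4-C8 rises to a double bond.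

The saddle point and the minima on both sides were optimised at B3LYP-D3(BJ)/def2-SVP, and every other level is a single point on those geometries. How high is the barrier at that level? What does each other level give for the same saddle point, and how large is each shift against the geometry's own level?

Energies are given in electronic energy at B3LYP-D3(BJ)/def2-SVP in the gas phase and a barrier is counted from the separated molecules, unless something else is named. For the step as drawn, the calculation finds a 13.4 kcal/mol barrier in electronic energy above the separated molecules at B3LYP-D3(BJ)/def2-SVP in the gas phase. The other levels are taken one functional after another and one basis set after another. The series opens with a 15.1 kcal/mol barrier in electronic energy above the separated molecules at B3LYP/6-31G(d)//B3LYP-D3(BJ)/def2-SVP in the gas phase. Next stands an 11.7 kcal/mol barrier in electronic energy above the separated molecules at B3LYP-D3(BJ)/6-31G(d)//B3LYP-D3(BJ)/def2-SVP in the gas phase. The third single point yields a 14.4 kcal/mol barrier in electronic energy above the separated molecules at B3LYP-D3(BJ)/def2-TZVP//B3LYP-D3(BJ)/def2-SVP in the gas phase. The series continues with a 26.8 kcal/mol barrier in electronic energy above the separated molecules at M06-2X/6-31G(d)//B3LYP-D3(BJ)/def2-SVP in the gas phase. It closes with a 29.0 kcal/mol barrier in electronic energy above the separated molecules at M06-2X/def2-TZVP//B3LYP-D3(BJ)/def2-SVP in the gas phase.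

Now the reaction energies. The reference figure for the step is a -46.1 kcal/mol reaction energy in electronic energy between the separate, relaxed molecules of the two sides at B3LYP-D3(BJ)/def2-SVP in the gas phase. The series opens here with a -44.7 kcal/mol reaction energy in electronic energy between the separate, relaxed molecules of the two sides at B3LYP/6-31G(d)//B3LYP-D3(BJ)/def2-SVP in the gas phase. Next stands a -44.5 kcal/mol reaction energy in electronic energy between the separate, relaxed molecules of the two sides at B3LYP-D3(BJ)/6-31G(d)//B3LYP-D3(BJ)/def2-SVP in the gas phase. The third single point yields a -43.5 kcal/mol reaction energy in electronic energy between the separate, relaxed molecules of the two sides at B3LYP-D3(BJ)/def2-TZVP//B3LYP-D3(BJ)/def2-SVP in the gas phase. The series continues with a -52.9 kcal/mol reaction energy in electronic energy between the separate, relaxed molecules of the two sides at M06-2X/6-31G(d)//B3LYP-D3(BJ)/def2-SVP in the gas phase. It closes with a -52.0 kcal/mol reaction energy in electronic energy between the separate, relaxed molecules of the two sides at M06-2X/def2-TZVP//B3LYP-D3(BJ)/def2-SVP in the gas phase.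

There remain the shifts of the barrier, taken in the same order. For the first single point, with B3LYP-D3(BJ)/def2-SVP as the reference, B3LYP/6-31G(d)//B3LYP-D3(BJ)/def2-SVP gives a barrier, counted from the separated molecules, that is 1.7 kcal/mol higher, in electronic energy in the gas phase. For the second, with B3LYP-D3(BJ)/def2-SVP as the reference, B3LYP-D3(BJ)/6-31G(d)//B3LYP-D3(BJ)/def2-SVP gives a barrier, counted from the separated molecules, that is 1.7 kcal/mol lower, in electronic energy in the gas phase. For the third, with B3LYP-D3(BJ)/def2-SVP as the reference, B3LYP-D3(BJ)/def2-TZVP//B3LYP-D3(BJ)/def2-SVP moves the barrier, counted from the separated molecules, by no more than 1.0 kcal/mol, in electronic energy in the gas phase: the two values count as about the same. Turning to the fourth, with B3LYP-D3(BJ)/def2-SVP as the reference, M06-2X/6-31G(d)//B3LYP-D3(BJ)/def2-SVP gives a barrier, counted from the separated molecules, that is 13.4 kcal/mol higher, in electronic energy in the gas phase. And for the fifth, with B3LYP-D3(BJ)/def2-SVP as the reference, M06-2X/def2-TZVP//B3LYP-D3(BJ)/def2-SVP gives a barrier, counted from the separated molecules, that is 15.6 kcal/mol higher, in electronic energy in the gas phase. Outside that comparison, ωB97M-V/def2-TZVP, which benchmarks usually find more accurate, gives this step a barrier of 25.8 kcal/mol on the same geometries. ωB97M-V/def2-TZVP also gives this step a reaction energy of -48.7 kcal/mol, though there it is not clearly the better level.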